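Start with the frontier orbital energies of the two molecules in `C[C:5]#[N+:2][O-:6].C[C:4](C(F)(F)F)=[O:1]>>C[C:5]1=[N:2][O:6][C@@:4](C)(C(F)(F)F)[O:1]1`. Here partner A is `C[C:5]#[N+:2][O-:6]`, which bears N2, C5 and O6, and partner B is `C[C:4](=[O:1])C(F)(F)F`, which bears O1 and C4. Partner A has the HOMO of partner A at -6.8 eV at B3LYP-D3(BJ)/def2-SVP and the LUMO of partner A at 0.8 eV at B3LYP-D3(BJ)/def2-SVP. Partner B has the HOMO of partner B at -7.9 eV at B3LYP-D3(BJ)/def2-SVP and the LUMO of partner B at -1.7 eV at B3LYP-D3(BJ)/def2-SVP. Crossing them gives two pairings, and the gap from the HOMO of partner A to the LUMO of partner B at B3LYP-D3(BJ)/def2-SVP, 5.2 eV, is smaller than the gap from the HOMO of partner B to the LUMO of partner A at B3LYP-D3(BJ)/def2-SVP, 8.6 eV. Keep that in mind for the charge question further down.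

The step drawn here, read from left to right, is a 1,3-dipolar cycloaddition of a nitrile oxide to a carbonyl group.

Now read the drawing. In partner A, a methyl group sits on C5, C5 is triple-bonded to N2, N2 carries the formal plus charge and O6 the formal minus. In partner B, C4 carries a methyl group and a trifluoromethyl group and is double-bonded to O1. Two bonds form: C5-O1 and O6-C4. They close a five-membered ring of C5, N2, O6, C4 and O1. O1-C4 drops to a single bond, and C5-N2 is drawn as a double bond in the ring. C4 then carries four different substituents: the methyl group, the trifluoromethyl group, O1 and O6.

Open questions: how long are the two new bonds at the saddle point, which partner gives up electrons, what does it cost to bend each partner into shape, how high is the climb and where does the step end?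

At the saddle point the reacting atoms form a ring of five atoms. The optimised structure has C5-O1 at 2.01 Å and O6-C4 at 2.05 Å at the transition state, and it carries a single imaginary frequency of 423i cm-1. For comparison, the product has a C5-O1 distance of 1.36 Å at the product end of the path and an O6-C4 distance of 1.42 Å.

Next, bond orders and charges. The charges are IAO charges and the bond orders are of Wiberg's kind, in the IAO basis, at B3LYP-D3(BJ)/def2-SVP. The new bonds stand at C5-O1 with a bond order of 0.28 at the transition state and O6-C4 with a bond order of 0.32. The bonds already present stand at C5-N2 with a bond order of 2.18, O1-C4 with a bond order of 1.55 and N2-O6 with a bond order of 1.29. How far has each new bond come? C5-O1 has made 27% of its change in bond order, and O6-C4 has made 33% of its change in bond order. The pair shows a synchronicity of 0.90 at the transition state.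

Where does that put the saddle point on the path? The two forming bonds have made 30% of their change in bond order on average at the transition state. The saddle point is early, and the path runs in one stage.

Which way does charge move between the partners? Partner A has given up 0.14 e of charge at the transition state, and partner B has taken up 0.14 e of charge at the transition state. Atom by atom, C5 goes from a charge of 0.03 e on C5 at the reactant end of the path to a charge of 0.20 e on C5 at the transition state. O1 goes from a charge of -0.38 e on O1 at the reactant end of the path to a charge of -0.44 e on O1 at the transition state.

What does bending each partner into its saddle-point shape cost? Unless something else is named, an energy here is an electronic energy at ωB97M-V/def2-TZVP on geometries from B3LYP-D3(BJ)/def2-SVP in the gas phase, and a barrier is counted from the separated molecules. For the bending itself, the electronic distortion energy of partner B at B3LYP-D3(BJ)/def2-SVP in the gas phase, 7.3 kcal/mol, is smaller than that of partner A, 24.3 kcal/mol. Opposite that stands an electronic interaction energy of -26.2 kcal/mol between the two distorted partners at the transition state at B3LYP-D3(BJ)/def2-SVP in the gas phase.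

How high is the climb? The calculation puts it at a barrier of 6.8 kcal/mol in electronic energy above the separated molecules at ωB97M-V/def2-TZVP//B3LYP-D3(BJ)/def2-SVP in the gas phase.

Where does the step end? The two sides are separated by a reaction energy in electronic energy between the separate, relaxed molecules of the two sides at ωB97M-V/def2-TZVP//B3LYP-D3(BJ)/def2-SVP in the gas phase that comes to -44.2 kcal/mol.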